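Question: how high is the barrier for the addition of a nitrile oxide bearing a trifluoromethyl group to a brominated cyclopentenone, and what does its transition state look like?

The forecaster could see the drawn structures, the list of bonds that change, and the level and medium at which an answer was wanted; it could see no calculated number. The reaction is `FC(F)(F)[C:5]#[N+:7][O-:1].O=C1CC[CH:3]=[C:6]1Br>>O=C1CC[C@H:3]2[O:1][N:7]=[C:5](C(F)(F)F)[C@@:6]12Br`, and partner A is `[O-:1][N+:7]#[C:5]C(F)(F)F`, which bears O1, C5 and N7, and partner B is `O=C1CC[CH:3]=[C:6]1Br`, which bears C3 and C6. As drawn, C5-C6 forms and O1-C3 forms, so a new five-membered ring is fused to the cyclopentanone. C6 bears the bromine and sits next to the carbonyl group, while C3 bears a hydrogen.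

The forecaster reasoned that the trifluoromethyl group would drain partner A and leave it a poor donor. It thought that partner B would already be electron-poor through its carbonyl group and its bromine. Neither molecule was expected to offer a high filled orbital to the other, so the forecaster expected a wide frontier gap and a raised barrier. The forecaster argued that making a quaternary centre at C6 would add to the cost. On the lengths, the forecaster assumed that the carbon-carbon bond would be the shorter of the two new contacts and the carbon-oxygen bond the longer one, and it expected the bromine to lengthen the carbon-carbon contact somewhat. The forecaster judged that an exergonic reaction would pull the transition state toward the reactants, while the mismatch and the load at C6 should push it the other way. It concluded that the transition state would be central.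

Now the calculation, geometry first. In it the path has a single stage, and the reacting atoms form a ring of five atoms at the saddle point, which has a single imaginary frequency of 426i cm-1. The optimised saddle point has C5-C6 at 2.20 Å at the transition state. On this carbon-carbon contact, the forecast of 2.15 Å for C5-C6 is 0.05 Å shorter than the calculated value and counts as a hit. The other new contact appears as O1-C3 at 2.26 Å. The forecast of 2.40 Å for O1-C3 is 0.14 Å longer than the calculated value and counts as a hit.

How far have the bonds come at that point? For what follows, bond orders are Wiberg bond orders in the IAO basis and charges are IAO charges, at B3LYP-D3(BJ)/def2-SVP. By this count C5-C6 has made 29% of its change in bond order at the transition state, and O1-C3 has made 27% of its change in bond order. Over both, the two forming bonds have made 28% of their change in bond order on average. Regarding the place of the saddle point on the path, the blind forecast that the transition state would be central does not hold: this is an early transition state.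

The orbitals come next: the gap from the HOMO of partner B to the LUMO of partner A at B3LYP-D3(BJ)/def2-SVP, 6.0 eV, is smaller than the gap from the HOMO of partner A to the LUMO of partner B at B3LYP-D3(BJ)/def2-SVP, 6.6 eV. The flow of charge between the molecules is given as well: partner A has taken up 0.05 e of charge at the transition state.

Last the energies, and here what follows is free energy (low modes after Grimme, 1 M) at ωB97M-V/def2-TZVP on geometries from B3LYP-D3(BJ)/def2-SVP in the gas phase wherever nothing else is named, with each barrier counted from the complex of the two partners. The cost of reaching the saddle point can be split by molecule: the 20.4 kcal/mol of electronic energy to distort partner A, the 6.2 kcal/mol of electronic energy to distort partner B and the electronic interaction energy of -17.9 kcal/mol between them add up to the barrier of 8.7 kcal/mol in electronic energy above the separated molecules at B3LYP-D3(BJ)/def2-SVP in the gas phase. From one end of the path to the other the calculation gives a -36.7 kcal/mol reaction energy in free energy (low modes after Grimme, 1 M) between the minima at the two ends of the path at ωB97M-V/def2-TZVP//B3LYP-D3(BJ)/def2-SVP in the gas phase. The climb itself comes out as a barrier of 21.6 kcal/mol in free energy (low modes after Grimme, 1 M) above the complex of the two partners at ωB97M-V/def2-TZVP//B3LYP-D3(BJ)/def2-SVP in the gas phase. For this height, the blind forecast of 24.0 kcal/mol for the barrier in free energy (low modes after Grimme, 1 M) above the complex of the two partners at ωB97M-V/def2-TZVP//B3LYP-D3(BJ)/def2-SVP in the gas phase lies 2.4 kcal/mol over the calculated value.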